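`C=[C:1](/[N:4]=[CH:9]/C)[CH:8]=O`

The bonds to be made and broken lie among four atoms, C1, N4, C8 and C9, of `C=[C:1](/[N:4]=[CH:9]/C)[CH:8]=O>>C=[C:1]1[N:4]([CH:8]=O)[CH:9]1C`. The steps classed with this one are steps that start from one molecule, taken from a public data set and computed anew; they share one pattern of bonds with it: a carbon-carbon bond forms, a carbon-nitrogen bond forms, a carbon-carbon bond breaks and a carbon-nitrogen double bond becomes a single bond. In the steps of one class the same bonds change and the same ones share an atom; the members have at most 10 non-hydrogen atoms.

What do you start from? The reactant is one open-chain molecule. C1 carries three groups: a methylene group on a double bond, the aldehyde carbon C8, and N4. N4 is the nitrogen of an imine, doubly bonded to C9, and C9 bears a methyl group and one hydrogen. C8 bears its doubly bonded oxygen and one hydrogen. Which bonds change? C1-C9 forms, C8-N4 forms, C1-C8 breaks, and C9-N4 drops to a single bond. At the saddle point, the reacting atoms C1, C8, N4 and C9 form a ring of four atoms. And what do you end with? The product holds a three-membered ring of C1, N4 and C9. In it, C1 now bears the methylene group and two ring bonds, N4 bears the formyl group, and C9 bears the methyl group and its hydrogen.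

Gas phase, electronic energies, barriers from the minimum at the reactant end of the path; the geometries come from B3LYP-D3(BJ)/def2-SVP. Between B3LYP/def2-SVP and B3LYP-D3(BJ)/def2-SVP this step's barrier moves by -0.3 kcal/mol: from 85.4 kcal/mol to 85.1 kcal/mol. For that change the class's median is -0.6 kcal/mol over 101 steps computed alike; eight of ten lie between -1.7 kcal/mol and 0.0 kcal/mol; this step lies inside that span. The class's median move, -0.6 kcal/mol, is smaller than the allowance, so it is the allowance that counts; for a next step of this class computed alike, add the class's median to its barrier at B3LYP/def2-SVP and allow 1.1 kcal/mol either way for the barrier at B3LYP-D3(BJ)/def2-SVP: eight of ten or more of the counted steps lay inside. This step's own barriers, 85.4 kcal/mol at B3LYP/def2-SVP and 85.1 kcal/mol at B3LYP-D3(BJ)/def2-SVP, differ by 0.3 kcal/mol; with the median added the sum reads 84.8 kcal/mol and misses by 0.3 kcal/mol: within the allowance. This step belongs to the 101 steps counted.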